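Look at the step as drawn: `CCCc1ccc[n:5][c:7]1[N:3]=[N+:9]=[N-:8]>>CCCc1ccc[n:5]2[c:7]1[n:3][n:9][n:8]2`. As drawn, from left to right, this step is an azide-tetrazole ring closure. What sits at the reacting atoms? You have a pyridine ring in the reactant, and N5 is its ring nitrogen. C7 is the ring carbon right beside N5, and C7 carries the azide group through N3. The other neighbour of C7 is a ring carbon that bears a propyl group, a straight chain of three carbons, and the three remaining ring positions are carbons with one hydrogen each. Now the azide itself: how is it drawn? It is a chain of three nitrogens, N3, N9 and N8, with double bonds from N3 to N9 and from N9 to N8. N9 carries a formal plus charge and the end atom N8 a formal minus charge. N3 is singly bonded to C7. Where are the two partners of the new bond? N8 stands at the free end of the chain and N5 in the ring, and both belong to one molecule, linked through C7, N3 and N9. Which bonds change? The new bond is N5-N8, and no bond breaks. C7-N3 gains double-bond character, and N9 and N8 stay bonded to each other. What is new in the product, `CCCc1ccc[n:5]2[n:8][n:9][n:3][c:7]12`? It has a five-membered tetrazole ring of four nitrogens and one carbon, fused to the six-membered ring. N5 now bears three ring bonds, to C7, to N8 and to its neighbouring ring carbon, and the formal charges of the azide are gone. Geometries from B3LYP-D3(BJ)/def2-SVP; on them electronic energies in the gas phase, barriers from the reactant at its lowest located minimum. From B3LYP-D3(BJ)/def2-SVP to ωB97M-V/def2-TZVP this step's barrier goes from 19.9 kcal/mol to 19.8 kcal/mol: by -0.1 kcal/mol. Over 355 steps of the class, computed alike, that change has a median of -0.4 kcal/mol; its middle eight tenths run from -1.0 kcal/mol to +0.8 kcal/mol: this step lies inside that span. The class's median move, -0.4 kcal/mol, is small: what counts on a next step of this class computed alike is the allowance: the barrier at B3LYP-D3(BJ)/def2-SVP with the median added came within 1.2 kcal/mol of the barrier at ωB97M-V/def2-TZVP in eight of ten or more of these steps. Tried on this step: 19.5 kcal/mol expected, 19.8 kcal/mol found at ωB97M-V/def2-TZVP: off by 0.3 kcal/mol, inside the allowance.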